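A: We begin at the reactant end of the path, with `O=[c:6]1[o:2][c:9](C2OCCO2)[n:7][s:3]1`. The ring has five members. C9 sits between O2 and N7, C6 sits between O2 and S3, and N7 and S3 are joined to each other. C6 carries an exocyclic oxygen, and C9 carries a second five-membered ring, one with two oxygen atoms in it.

B: Draw me the whole step, left to right.

A: Here it is: `O=[c:6]1[o:2][c:9](C2OCCO2)[n:7][s:3]1>>O=[C:6]=[O:2].C1COC([C:9]#[N+:7][S-:3])O1`. The step drawn here, read from left to right, is a loss of carbon dioxide from a 1,3,4-oxathiazol-2-one to a nitrile sulfide.

B: Then name the bonds that the drawing says must go.

A: Two of them: C9-O2 breaks and S3-C6 breaks. These two bonds share no atom. They cut the ring into a part of two atoms, O2 and C6, and a part of three, C9, N7 and S3. The first part, with the exocyclic oxygen on C6, makes up `O=C=O`. The second part, with the ring that has two oxygen atoms still on C9, makes up `[S-][N+]#CC1OCCO1`.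

B: Now the links that remain inside those two parts.

A: In the drawn products, C9 and N7 share a triple bond, and C6 and O2 share a double bond.

B: Set the terms for reading the path.

A: For the bonds, by bond order is meant the Wiberg bond order in the IAO basis. Energies are given in electronic energy at B3LYP-D3(BJ)/def2-SVP in the gas phase, unless something else is named, and a barrier is counted from the minimum at the reactant end of the path.

B: Begin with C9-O2 and S3-C6 on the computed path.

A: In the calculation, at 3% of the stretch of the path in which the bonds change the electronic energy at B3LYP-D3(BJ)/def2-SVP in the gas phase is 5.9 kcal/mol above the minimum at the reactant end of the path, with C9-O2 at 1.43 Å (bond order 0.98), S3-C6 at 1.89 Å (0.95).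

B: Where does the transition state lie?

A: On the computed path, the transition state lies at 52% of the stretch of the path in which the bonds change. The path runs in one stage.

B: How high is it?

A: The calculation finds a barrier in electronic energy above the minimum at the reactant end of the path at B3LYP-D3(BJ)/def2-SVP in the gas phase that comes to 36.1 kcal/mol, and beside it stands a barrier in electronic energy above the minimum at the reactant end of the path at ωB97M-V/def2-TZVP//B3LYP-D3(BJ)/def2-SVP in the gas phase that comes to 43.3 kcal/mol.

B: How far have the bond changes come there?

A: Judged by how far the bond changes have come at the transition state, 64% on average (under 40% early, over 60% late), the transition state is late; the per cent of the stretch says where it lies on the way, which is another measure.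

B: Look again at C9-O2 and S3-C6 at that point.

A: At 52% of the stretch of the path in which the bonds change the electronic energy at B3LYP-D3(BJ)/def2-SVP in the gas phase is 36.1 kcal/mol above the minimum at the reactant end of the path, with C9-O2 at 2.01 Å (bond order 0.28), S3-C6 at 2.28 Å (0.47). At 52% of that stretch the path is not yet at its end: the energy there lies 25.1 kcal/mol above the minimum at the product end of the path. The calculation gives a reaction energy of 11.0 kcal/mol in electronic energy between the minima at the two ends of the path at B3LYP-D3(BJ)/def2-SVP in the gas phase.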